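I look at what has to change in `c1cc([C:2]#[N+:5][CH-:7][C:3](C2CC2)=[O:8])ccn1>>c1cc(-[c:2]2[o:8][c:3](C3CC3)[cH:7][n:5]2)ccn1`. C2-O8 has to form. No bond is drawn as breaking. C3-O8 drops to a single bond. C7-C3 gains double-bond character. C2-N5 is drawn as a triple bond on the left and stands in the ring on the right. On the left, N5 carries a formal plus charge and C7 a formal minus charge. The right side carries no formal charge. O8 closes onto C2, so a ring runs through C2, N5, C7, C3 and O8. The cyclopropyl group stays on C3, and the pyridine ring stays on C2.

The step drawn here, read from left to right, is a ring closure of a C-acyl nitrile ylide to an oxazole.

Three things are open for me. How high is the saddle point? How does that height change with the kind of energy I quote? Where does the step end up? I take them in that order.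

I need a convention before I write any number. Unless something else is named, an energy here is an electronic energy at ωB97M-V/def2-TZVP on geometries from B3LYP-D3(BJ)/def2-SVP in the gas phase and a barrier is counted from the reactant at its lowest located minimum. I start with the bare electronic energy. The saddle point stands at a 0.6 kcal/mol barrier above the reactant at its lowest located minimum, in electronic energy at ωB97M-V/def2-TZVP//B3LYP-D3(BJ)/def2-SVP in the gas phase.

Now I fold in the zero-point energy. That gives a 0.6 kcal/mol barrier above the reactant at its lowest located minimum, in electronic energy with zero-point energy at ωB97M-V/def2-TZVP//B3LYP-D3(BJ)/def2-SVP in the gas phase. The barrier, counted from the reactant at its lowest located minimum, moves by 0.0 kcal/mol when electronic energy with zero-point energy takes the place of electronic energy at B3LYP-D3(BJ)/def2-SVP in the gas phase: the two values count as about the same.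

Enthalpy is my next stop. Here I write down a 0.0 kcal/mol barrier above the reactant at its lowest located minimum, in enthalpy at ωB97M-V/def2-TZVP//B3LYP-D3(BJ)/def2-SVP in the gas phase. The barrier, counted from the reactant at its lowest located minimum, moves by 0.6 kcal/mol when enthalpy takes the place of electronic energy at B3LYP-D3(BJ)/def2-SVP in the gas phase: the two values count as about the same.

Then I turn to free energy. The free energy of activation is the difference in Gibbs free energy between the saddle point and the reactant, and it is the quantity that enters a rate expression. The harmonic treatment gives a 1.9 kcal/mol barrier above the reactant at its lowest located minimum, in free energy (harmonic, 1 atm) at ωB97M-V/def2-TZVP//B3LYP-D3(BJ)/def2-SVP in the gas phase. The barrier, counted from the reactant at its lowest located minimum, rises by 1.3 kcal/mol when free energy (harmonic, 1 atm) takes the place of electronic energy at B3LYP-D3(BJ)/def2-SVP in the gas phase.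

Now I change the treatment of the low modes. I get a 1.4 kcal/mol barrier above the reactant at its lowest located minimum, in free energy (low modes after Grimme, 1 atm) at ωB97M-V/def2-TZVP//B3LYP-D3(BJ)/def2-SVP in the gas phase. The barrier, counted from the reactant at its lowest located minimum, moves by 0.8 kcal/mol when free energy (low modes after Grimme, 1 atm) takes the place of electronic energy at B3LYP-D3(BJ)/def2-SVP in the gas phase: the two values count as about the same.

One setting remains, the standard state. I switch it and keep the harmonic treatment, which gives a 1.9 kcal/mol barrier above the reactant at its lowest located minimum, in free energy (harmonic, 1 M) at ωB97M-V/def2-TZVP//B3LYP-D3(BJ)/def2-SVP in the gas phase. With the low modes treated again, I arrive at a 1.4 kcal/mol barrier above the reactant at its lowest located minimum, in free energy (low modes after Grimme, 1 M) at ωB97M-V/def2-TZVP//B3LYP-D3(BJ)/def2-SVP in the gas phase.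

That leaves the third question, where the step leads.

The step ends at a -47.2 kcal/mol reaction energy between the minima at the two ends of the path, in electronic energy at ωB97M-V/def2-TZVP//B3LYP-D3(BJ)/def2-SVP in the gas phase.

The geometry level gives a -38.7 kcal/mol reaction energy between the minima at the two ends of the path, in electronic energy at B3LYP-D3(BJ)/def2-SVP in the gas phase.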